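Student: How close can somebody come to this rearrangement's barrier and transition-state geometry with nothing but the drawn structures?

Let us begin with what the forecaster had to work with. It saw the reactant `CO[C:4]([O:5][C@H:1](Cl)[CH:3]=[CH2:8])=[CH2:9]` and the product `CO[C:4](=[O:5])[CH2:9][CH2:8]/[CH:3]=[CH:1]\Cl`, the list of bonds that change, and the level and medium for which an answer was wanted. It saw no energy, no length and no bond order from the calculation.

The drawing itself says a good deal. O5 links C1 and C4. C1 carries the chlorine and the vinyl group made of C3 and C8. C4 carries a methoxy group and the methylene end C9. In the product the C9-C8 bond forms, and the O5-C1 bond breaks. C4-O5 rises to a double bond, and C1-C3 rises to a double bond. C9-C4 drops to a single bond, and C3-C8 drops to a single bond. The atoms that take part are O5, C1, C3, C8, C9 and C4.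

From there the forecaster reasoned about the two substituents. It thought that the methoxy group on C4 would push electron density into the vinyl end and would steady the positive character building on C4 as the bond to oxygen stretches. The chlorine on C1 was expected to feed its lone pairs into the allyl fragment that the cleavage leaves electron-poor. Both effects, the forecaster argued, should bring on the cleavage of the carbon-oxygen bond and should leave the new carbon-carbon contact still long. It also expected a strongly downhill step, since a carbonyl group appears at C4, and it reasoned that this would pull the barrier down further. The guessed barrier should therefore lie under that of the unsubstituted parent rearrangement. For the place of the saddle point along the path, the forecaster judged that advanced breaking and delayed forming would balance out to a central position.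

Now to what the calculation holds, geometry to start with. The reacting atoms form a ring of six atoms at the saddle point, in a chair shape. Take the new carbon-carbon contact: the optimised structure has C9-C8 measuring 2.47 Å at the transition state, on its way to C9-C8 measuring 1.55 Å at the product end of the path. For this distance, the blind forecast of 2.35 Å for C9-C8 at the transition state is 0.12 Å shorter than the calculated value and counts as a hit. The other bond starts with O5-C1 measuring 1.40 Å at the reactant end of the path, and the saddle point shows O5-C1 measuring 1.84 Å at the transition state. The forecast of 2.10 Å for O5-C1 is 0.26 Å longer than the calculated value.

Lengths tell only part of how far each bond has come, and bond orders tell the rest. A word on terms: by bond order is meant the Wiberg bond order in the IAO basis, by charge the IAO charge, at B3LYP-D3(BJ)/def2-SVP. In these terms the saddle point has a C9-C8 bond order of 0.25 at the transition state and an O5-C1 bond order of 0.49. Counted as progress, C9-C8 has made 26% of its change in bond order, while O5-C1 has made 50% of its change in bond order. The four bonds that only change their order can be read the same way: the structure carries a C4-O5 bond order of 1.29 and a C1-C3 bond order of 1.28, beside a C9-C4 bond order of 1.49 and a C3-C8 bond order of 1.63. The two forming and breaking bonds have made 38% of their change in bond order on average. On where the saddle point lies along the path, the blind forecast that the transition state would be central does not hold: the saddle point is early.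

What remains is the height of the climb. One convention is needed here: what follows is electronic energy at ωB97M-V/def2-TZVP on geometries from B3LYP-D3(BJ)/def2-SVP in the gas phase wherever nothing else is named, with each barrier counted from the reactant at its lowest located minimum. The product side comes out with a reaction energy of -35.8 kcal/mol in electronic energy between the separate, relaxed molecules of the two sides at ωB97M-V/def2-TZVP//B3LYP-D3(BJ)/def2-SVP in the gas phase. How much does the choice of functional matter for the barrier? On the geometry's own level there is a barrier in electronic energy above the reactant at its lowest located minimum at B3LYP-D3(BJ)/def2-SVP in the gas phase that comes to 24.1 kcal/mol. Another functional yields a barrier in electronic energy above the reactant at its lowest located minimum at PBE0-D3(BJ)/def2-TZVP//B3LYP-D3(BJ)/def2-SVP in the gas phase that comes to 26.2 kcal/mol. A third yields a barrier in electronic energy above the reactant at its lowest located minimum at M06-2X/def2-TZVP//B3LYP-D3(BJ)/def2-SVP in the gas phase that comes to 30.5 kcal/mol. The fourth functional arrives at a barrier in electronic energy above the reactant at its lowest located minimum at ωB97M-V/def2-TZVP//B3LYP-D3(BJ)/def2-SVP in the gas phase that comes to 29.7 kcal/mol. On that number, the blind forecast of 23.0 kcal/mol for the barrier in electronic energy above the reactant at its lowest located minimum at ωB97M-V/def2-TZVP//B3LYP-D3(BJ)/def2-SVP in the gas phase lies 6.7 kcal/mol under the calculated value.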